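Draw the ether out first: `CC(C)[c:9]1cc[c:11]([O:13][CH2:3][CH:4]=[CH2:8])[cH:1][cH:7]1`. The oxygen O13 sits on ring carbon C11 and carries an allyl group by its methylene end, C3. From C3 the chain runs to C4 and on to the terminal carbon C8, with a double bond between C4 and C8. C1 is the ring carbon next to C11, and it carries a hydrogen. The isopropyl group stands on C9, across the ring from C11, with C7 between C9 and C1.

The step as drawn is `CC(C)[c:9]1cc[c:11]([O:13][CH2:3][CH:4]=[CH2:8])[cH:1][cH:7]1>>CC(C)[C:9]1=[CH:7][C@@H:1]([CH2:8][CH:4]=[CH2:3])[C:11](=[O:13])C=C1`. The allyl group moves from oxygen to carbon. C1-C8 forms and O13-C3 breaks. C3-C4 rises to a double bond, C4-C8 drops to a single bond, and C11-O13 rises to a double bond. The ring that comes out is a six-membered ketone. C1 now carries the allyl group along with its hydrogen.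

Both paths form and break the same bonds, and they go by the names chair and boat. At the saddle point of the chair path, the six atoms of the ring in which the bonds form and break lie roughly as in the chair form of cyclohexane. On the boat path they lie roughly as in its boat form. The boat path gives `[CH2:3]=[CH:4][CH2:8][C@@H:1]1[CH:7]=[C:9](C(C)C)C=C[C:11]1=[O:13]` and the chair path gives `[CH2:3]=[CH:4][CH2:8][C@H:1]1[CH:7]=[C:9](C(C)C)[CH:6]=[CH:2][C:11]1=[O:13]`. The two drawings are mirror images, but the handedness drawn at C1 is arbitrary: the ether is achiral, and each path gives both enantiomers equally.

The forecaster reasoned that the chair would keep the two terminal carbons staggered and would avoid eclipsing of the breaking and forming bonds. It reasoned that the boat would force those two partial bonds into a syn alignment. The forecaster thought that the rigid ring at O13, C11 and C1 would make the allyl fragment deform more in the boat to reach bonding distance at C1. The forecaster expected that the chair path would have the lower barrier. It also guessed a size for the gap to the boat path.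

Energies are given in electronic energy at ωB97M-V/def2-TZVP//B3LYP-D3(BJ)/def2-SVP in the gas phase and a barrier is counted from the reactant at its lowest located minimum, unless something else is named. Now the two barriers: the blind forecast that the chair path would have the lower barrier holds: the barrier in electronic energy above the reactant at its lowest located minimum at ωB97M-V/def2-TZVP//B3LYP-D3(BJ)/def2-SVP in the gas phase on the chair path, 40.2 kcal/mol, is lower than that on the boat path, 45.2 kcal/mol. On the size of the gap, the blind forecast of 4.0 kcal/mol for the gap by which the chair path would lie below the other, both barriers taken in electronic energy above the reactant at its lowest located minimum at ωB97M-V/def2-TZVP//B3LYP-D3(BJ)/def2-SVP in the gas phase, came out 1.0 kcal/mol too small, which counts as a hit. Between the two saddle points, the barrier in electronic energy above the reactant at its lowest located minimum at ωB97M-V/def2-TZVP//B3LYP-D3(BJ)/def2-SVP in the gas phase of the boat path lies 5.0 kcal/mol above that of the chair path, and the chair path is favoured over the boat path, of the paths computed. The same two saddle points also carry a second pair of barriers: the barrier in electronic energy above the reactant at its lowest located minimum at B3LYP-D3(BJ)/def2-SVP in the gas phase on the boat path, 38.0 kcal/mol, is higher than that on the chair path, 34.4 kcal/mol. For the products, the reaction energy in electronic energy between the reactant and the product, each at its lowest located minimum at ωB97M-V/def2-TZVP//B3LYP-D3(BJ)/def2-SVP in the gas phase on the chair path, 8.3 kcal/mol, and that on the boat path, 8.3 kcal/mol, are about the same.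

What do the two saddle points look like? Charges are IAO charges and bond orders are Wiberg bond orders in the IAO basis, at B3LYP-D3(BJ)/def2-SVP. The optimised boat structure shows C1-C8 at 2.28 Å and O13-C3 at 2.20 Å at the boat transition state, and at the boat transition state, O13-C3 is further along than C1-C8. On the other path the optimised structure shows C1-C8 at 2.21 Å and O13-C3 at 2.12 Å at the chair transition state, and at the chair transition state, O13-C3 is further along than C1-C8. The transition state is central in both paths. Side by side, O13-C3 at the chair transition state, 2.12 Å, is shorter than that bond at the boat transition state, 2.20 Å. At the atoms on the ends of the two changing bonds, the two paths are about the same in the charge on C1, the charge on O13, the charge on C3 and the charge on C8, all at the transition state. Next comes the forming bond: C1-C8 at the chair transition state, 2.21 Å, is shorter than that bond at the boat transition state, 2.28 Å.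

Does the barrier go along with the C1-C8 distance at the transition state?

In this pair the lower barrier in electronic energy above the reactant at its lowest located minimum at ωB97M-V/def2-TZVP//B3LYP-D3(BJ)/def2-SVP in the gas phase goes with the shorter C1-C8 distance at the transition state.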